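Let us read the groups off the board: `CC(C)[C:5]1=[C:4](C)[CH2:9][C:8](=[O:3])[CH2:7]1>>CC(C)[C:5]([C:4](C)=[CH2:9])=[CH2:7].[C-:8]#[O+:3]`. C8 carries the carbonyl oxygen O3 and has the methylene carbons C7 and C9 on either side. C4 and C5 are the carbons of the ring double bond; C4 bears a methyl group and C5 an isopropyl group. C9 is bonded to C4, C7 to C5, and the ring has five members.

As drawn, from left to right, this step is a cheletropic loss of carbon monoxide from a cyclic ketone to a diene.

On the board, C7-C8 and C9-C8 break and C8 leaves with O3. C7-C5 rises to a double bond, C4-C9 rises to a double bond, C5-C4 drops to a single bond and C8-O3 rises to a triple bond.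

The forecaster reasoned that both single bonds to C8 must lengthen in one concerted motion. It judged that the growing conjugation of the diene would offer only partial compensation. The forecaster reasoned that two carbon-carbon single bonds would be traded for one extra carbon-carbon pi bond and the very strong triple bond of carbon monoxide. It expected that trade to be uphill in electronic energy.

Now we need a height for the climb, and one convention comes with it: barriers are counted from the reactant at its lowest located minimum; unless something else is named they are given in electronic energy, in the gas phase, at ωB97M-V/def2-TZVP//B3LYP-D3(BJ)/def2-SVP. For this saddle point the calculation finds a 58.7 kcal/mol barrier in electronic energy above the reactant at its lowest located minimum at ωB97M-V/def2-TZVP//B3LYP-D3(BJ)/def2-SVP in the gas phase. On the height of the climb, the blind forecast of 48.0 kcal/mol for the barrier in electronic energy above the reactant at its lowest located minimum at ωB97M-V/def2-TZVP//B3LYP-D3(BJ)/def2-SVP in the gas phase was 10.7 kcal/mol too low.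

We take the same saddle point through the other kinds of energy, one correction at a time. The first correction leaves us with a 56.5 kcal/mol barrier in electronic energy with zero-point energy above the reactant at its lowest located minimum at ωB97M-V/def2-TZVP//B3LYP-D3(BJ)/def2-SVP in the gas phase. Then comes a 56.7 kcal/mol barrier in enthalpy above the reactant at its lowest located minimum at ωB97M-V/def2-TZVP//B3LYP-D3(BJ)/def2-SVP in the gas phase. Next stands a 56.8 kcal/mol barrier in free energy (harmonic, 1 atm) above the reactant at its lowest located minimum at ωB97M-V/def2-TZVP//B3LYP-D3(BJ)/def2-SVP in the gas phase. A different treatment of the low modes gives a 56.5 kcal/mol barrier in free energy (low modes after Grimme, 1 atm) above the reactant at its lowest located minimum at ωB97M-V/def2-TZVP//B3LYP-D3(BJ)/def2-SVP in the gas phase.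

For a dissolved species, the standard state of a free energy is the concentration at which that species is taken to stand. On that footing we have a 56.8 kcal/mol barrier in free energy (harmonic, 1 M) above the reactant at its lowest located minimum at ωB97M-V/def2-TZVP//B3LYP-D3(BJ)/def2-SVP in the gas phase and a 56.5 kcal/mol barrier in free energy (low modes after Grimme, 1 M) above the reactant at its lowest located minimum at ωB97M-V/def2-TZVP//B3LYP-D3(BJ)/def2-SVP in the gas phase.

Now we keep the geometries and change the method. The barrier in electronic energy above the reactant at its lowest located minimum in the gas phase, always with the saddle point and the minima on both sides as optimised at B3LYP-D3(BJ)/def2-SVP, comes to 56.4 kcal/mol at B3LYP-D3(BJ)/def2-SVP, 56.7 kcal/mol at B3LYP/6-31G(d), 53.2 kcal/mol at B3LYP-D3(BJ)/def2-TZVP, 60.3 kcal/mol at PBE0-D3(BJ)/def2-TZVP and 58.7 kcal/mol at ωB97M-V/def2-TZVP. Taking them pair by pair, set against B3LYP-D3(BJ)/def2-SVP, B3LYP/6-31G(d)//B3LYP-D3(BJ)/def2-SVP moves the barrier, counted from the reactant at its lowest located minimum, by 0.3 kcal/mol, which counts as about the same, both in electronic energy in the gas phase. Next, set against B3LYP-D3(BJ)/def2-SVP, B3LYP-D3(BJ)/def2-TZVP//B3LYP-D3(BJ)/def2-SVP lowers the barrier, counted from the reactant at its lowest located minimum, by 3.2 kcal/mol, both in electronic energy in the gas phase, and set against B3LYP-D3(BJ)/def2-SVP, PBE0-D3(BJ)/def2-TZVP//B3LYP-D3(BJ)/def2-SVP raises the barrier, counted from the reactant at its lowest located minimum, by 3.9 kcal/mol, both in electronic energy in the gas phase.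

We wrap the step in a continuum next, one medium at a time. Going from the gas phase to a conductor-like polarizable continuum model of toluene at B3LYP-D3(BJ)/def2-SVP, in electronic energy, raises the barrier, counted from the reactant at its lowest located minimum, by 1.2 kcal/mol, and going from the gas phase to the SMD (solvation model based on density) continuum model of toluene at B3LYP-D3(BJ)/def2-SVP, in electronic energy, raises the barrier, counted from the reactant at its lowest located minimum, by 3.3 kcal/mol. For the other medium, going from the gas phase to a conductor-like polarizable continuum model of acetonitrile at B3LYP-D3(BJ)/def2-SVP, in electronic energy, raises the barrier, counted from the reactant at its lowest located minimum, by 2.2 kcal/mol, and going from the gas phase to the SMD (solvation model based on density) continuum model of acetonitrile at B3LYP-D3(BJ)/def2-SVP, in electronic energy, raises the barrier, counted from the reactant at its lowest located minimum, by 3.9 kcal/mol.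

Where does the step lead? Here we meet a 31.1 kcal/mol reaction energy in electronic energy between the minima at the two ends of the path at B3LYP-D3(BJ)/def2-SVP in the gas phase. Beside it stands a 26.2 kcal/mol reaction energy in electronic energy between the minima at the two ends of the path at ωB97M-V/def2-TZVP//B3LYP-D3(BJ)/def2-SVP in the gas phase. The last figure on the board is a 27.8 kcal/mol reaction energy in electronic energy between the separate, relaxed molecules of the two sides at ωB97M-V/def2-TZVP//B3LYP-D3(BJ)/def2-SVP in the gas phase. The blind forecast of 17.0 kcal/mol for the reaction energy in electronic energy between the separate, relaxed molecules of the two sides at ωB97M-V/def2-TZVP//B3LYP-D3(BJ)/def2-SVP in the gas phase was 10.8 kcal/mol too low.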